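Take the step as drawn, `COC(=O)[C:8]1=[C:4](c2ccc(Cl)cc2)[C@@H:2]2O[C@H:5]1[CH:6]=[CH:7]2>>COC(=O)[c:8]1[c:4](-c2ccc(Cl)cc2)[cH:2]o[cH:5]1.[CH:7]#[CH:6]`, and read off the groups at its reacting atoms: a methyl ester group sits on C8 and a para-chlorophenyl group on C4, the two carbons of one double bond, while C2, beside C4, and C5, beside C8, each carry one hydrogen. The step drawn here, read from left to right, is a retro-Diels-Alder loss of an alkyne from a 7-oxanorbornadiene to a furan. How is the reactant built? Start at C2 and C5, and you find three links between them. One is the bridging oxygen alone. One runs through C4 and C8. One runs through C6 and C7, joined by a second double bond, with one hydrogen on each of these two carbons. The six carbons form a six-membered ring, and the oxygen spans it, closing two five-membered rings. Which bonds have to go? Two of them: C2-C7 breaks and C5-C6 breaks. Both lie on the link that carries only hydrogens. What happens to the bonds that stay? C6-C7 rises to a triple bond, and that pair of carbons leaves as acetylene, one hydrogen on each. C4-C8 drops to a single bond. C2-C4 rises to a double bond, and C8-C5 rises to a double bond. And the oxygen? Its two bonds, to C2 and to C5, stay in place. New in the other product is a furan ring of five atoms, with the ester group and the para-chlorophenyl group on neighbouring ring carbons, and a hydrogen on each ring carbon bonded to the oxygen. On geometries from B3LYP-D3(BJ)/def2-SVP throughout: electronic energies in the gas phase, with barriers from the reactant at its lowest located minimum. Between B3LYP-D3(BJ)/def2-SVP and B3LYP-D3(BJ)/def2-TZVP this step's barrier moves by -2.5 kcal/mol: from 40.3 kcal/mol to 37.8 kcal/mol. The 153 steps of its class computed alike show -1.6 kcal/mol in the median for that change, eight of ten between -2.4 kcal/mol and -1.2 kcal/mol: this step lies under the lower end of that span. The barrier at B3LYP-D3(BJ)/def2-SVP with the class's median added came within 0.8 kcal/mol of the barrier at B3LYP-D3(BJ)/def2-TZVP in eight of ten or more of these steps: allow for as much on a next step of the class. Held against this step: the sum, 38.7 kcal/mol, lies 0.9 kcal/mol from the barrier at B3LYP-D3(BJ)/def2-TZVP, 37.8 kcal/mol: outside the allowance.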